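What is the barrier of the step `COC(=O)[c:7]1c(=O)o[cH:5][cH:1][cH:3]1.COC(=O)O[CH:2]=[CH2:6]>>COC(=O)O[C@H:2]1[C@H:5]2OC(=O)[C@:7](C(=O)OC)([CH:3]=[CH:1]2)[CH2:6]1`, and how does its value depend on the starting point of the count and on the level of theory?

On the pyrone ring, C7 carries the methyl ester group and is bonded to the lactone carbonyl carbon. C5 is bonded to the ring oxygen. On the alkene, C2 carries the carbonate oxygen, and C6 is the methylene end. The step drawn here, read from left to right, is a Diels-Alder reaction of a 2-pyrone with an alkene. The new bonds are C7-C6 and C5-C2, C3-C1 rises to a double bond, and C7-C3, C1-C5 and C6-C2 drop to single bonds.

The forecaster reasoned that the barrier would be set by two opposing factors. The pyrone should lose part of its conjugation, and the polar match of a donor-substituted alkene with an acceptor-substituted diene should work against that cost. For the reaction energy, the forecaster expected a strong gain from two sigma bonds replacing two pi bonds. It reasoned that the bridged bicyclic lactone and the lost ring stabilisation of the pyrone would take back a substantial share. The forecaster concluded that the step would run clearly downhill, though not steeply.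

For the barrier itself, what follows is electronic energy at ωB97M-V/def2-TZVP on geometries from B3LYP-D3(BJ)/def2-SVP in the gas phase wherever nothing else is named, with each barrier counted from the separated molecules. The calculation gives a barrier in electronic energy above the separated molecules at ωB97M-V/def2-TZVP//B3LYP-D3(BJ)/def2-SVP in the gas phase that comes to 22.6 kcal/mol. The blind forecast of 23.0 kcal/mol for the barrier in electronic energy above the separated molecules at ωB97M-V/def2-TZVP//B3LYP-D3(BJ)/def2-SVP in the gas phase was 0.4 kcal/mol too high, which counts as a hit.

The starting point of this count deserves a closer look. For two partners, the separated molecules are one zero, and the complex that they form is another. On that second zero, the saddle point has a barrier in electronic energy above the complex of the two partners at ωB97M-V/def2-TZVP//B3LYP-D3(BJ)/def2-SVP in the gas phase that comes to 29.0 kcal/mol. The distance between the two zeros can also be stated at the level of the geometries. Counted from the complex of the two partners the barrier in electronic energy at B3LYP-D3(BJ)/def2-SVP in the gas phase is 10.0 kcal/mol higher than counted from the separated molecules. Keep basis-set superposition in mind: with a double-zeta basis, partners that sit close use each other's basis functions, so the complex and the saddle point both come out a few kcal/mol too low relative to the separated molecules.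

Next comes the level of theory, with the geometries held fixed. On the geometries optimised at B3LYP-D3(BJ)/def2-SVP, the saddle point's and those of the minima on both sides, the barrier in electronic energy above the separated molecules in the gas phase comes to 16.9 kcal/mol at B3LYP-D3(BJ)/def2-SVP, 29.7 kcal/mol at B3LYP/6-31G(d), 19.7 kcal/mol at PBE0-D3(BJ)/def2-TZVP and 22.6 kcal/mol at ωB97M-V/def2-TZVP. Two of these values can also be stated as shifts. In electronic energy in the gas phase, the change from B3LYP-D3(BJ)/def2-SVP to B3LYP/6-31G(d)//B3LYP-D3(BJ)/def2-SVP raises the barrier, counted from the separated molecules, by 12.8 kcal/mol. In the same way, in electronic energy in the gas phase, the change from B3LYP-D3(BJ)/def2-SVP to PBE0-D3(BJ)/def2-TZVP//B3LYP-D3(BJ)/def2-SVP raises the barrier, counted from the separated molecules, by 2.8 kcal/mol.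

The last question is where the step leads. The step shows a -23.5 kcal/mol reaction energy in electronic energy between the minima at the two ends of the path at ωB97M-V/def2-TZVP//B3LYP-D3(BJ)/def2-SVP in the gas phase. The same path also shows a -14.5 kcal/mol reaction energy in electronic energy between the minima at the two ends of the path at B3LYP-D3(BJ)/def2-SVP in the gas phase. The step also carries a -32.4 kcal/mol reaction energy in electronic energy between the separate, relaxed molecules of the two sides at ωB97M-V/def2-TZVP//B3LYP-D3(BJ)/def2-SVP in the gas phase. The blind forecast of -19.0 kcal/mol for the reaction energy in electronic energy between the separate, relaxed molecules of the two sides at ωB97M-V/def2-TZVP//B3LYP-D3(BJ)/def2-SVP in the gas phase was 13.4 kcal/mol too high.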